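How far along its path does the saddle point lie when this ring gives off dihydrogen, `COc1cccc([C:2]2=[CH:8][CH2:5]N(C)[CH2:9]2)c1>>COc1cccc(-[c:2]2[cH:8][cH:5]n(C)[cH:9]2)c1.[H][H]`, and does this step go with others of its class?

Let us begin with the bonds that have to be made and broken. H5-H9 forms, while H5-C5 and C9-H9 break. That is the whole list of bonds that appear or vanish outright, and it is worth keeping apart from the bonds that merely change their order, which we will come to in a moment.

As drawn, from left to right, this step is a loss of dihydrogen from a five-membered ring (a 1,4-elimination across the ring).

Now let us walk round the reactant slowly, atom by atom. Its ring holds one nitrogen and four carbons, and one double bond. The nitrogen carries a methyl group. Starting from the nitrogen, the ring runs through C5, C8, C2 and C9, and then back to the nitrogen. C5 and C9 are the two methylene carbons of the ring, and each of them is bonded directly to the nitrogen. The two hydrogens that leave therefore stand on the carbons flanking that nitrogen: H5 on C5 and H9 on C9. Each of these carbons also has a second hydrogen, and that one stays where it is through the step.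

Next, look at the neighbours. C5 is bonded to C8, which carries one hydrogen. C9 is bonded to C2, which carries no hydrogen at all. C2 bears the aryl group instead, a benzene ring with a methoxy group in the meta position to the bond that joins it to C2. The double bond of the reactant lies between C8 and C2.

Then turn to the other side of the arrow. Written with localised double bonds, the product ring has C5-C8 rising to a double bond and C2-C9 rising to a double bond, while C8-C2 drops to a single bond. The organic product, `COc1cccc(-[c:2]2[cH:8][cH:5]n(C)[cH:9]2)c1`, is a pyrrole with the same five ring atoms, the methyl group still on nitrogen, the aryl group still on C2, and one hydrogen each on C5, C8 and C9. The second product, `[H][H]`, is the molecule made from H5 and H9.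

Energies are electronic, at B3LYP-D3(BJ)/def2-SVP in the gas phase, counted from the minimum at the reactant end of the path; how far a bond has come means the share made of its change in Wiberg bond order between the path's two ends. 45.9 kcal/mol is the barrier, +3.6 kcal/mol the reaction energy. At the saddle point H5-H9 measures 1.12 Å (bond order 0.40), H5-C5 measures 1.52 Å (bond order 0.47) and C9-H9 measures 1.49 Å (bond order 0.49). 45%: so far, on the mean, the three forming and breaking bonds have come at the saddle point; over 128 steps of the class, computed alike, the median is 47%, and the middle eight tenths run from 45% to 55%: this step lies at the lower edge of that span, within a point of its end. These steps split at their median reaction energy, +10.1 kcal/mol: the less uphill half has its saddle points at a median of 45%, the other half at 48%: in this class the bonds have come less far at the saddle points of the less uphill steps; this step is of the less uphill half. Its class beside two others computed alike, in the order of their median reaction energies; each gives that median and the median of how far the bonds have come at the saddle points: a 1,3-dipolar cycloaddition of a nitrile ylide to an alkene, 166 steps: -61.9 kcal/mol, 23%; a [2+2] cycloaddition of a ketene with a carbonyl compound to a beta-lactone, 342 steps: -30.7 kcal/mol, 34%; this step's class, 128 steps: +10.1 kcal/mol, 47%. Eight of ten or more of the steps of this step's class keep within 8 points of its median; allow for as much on a next step of the class; less far the less uphill that next step is. At the more reliable ωB97M-V/def2-TZVP the median reaction energy for the 1,3-dipolar cycloaddition of a nitrile ylide to an alkene would be about -70 kcal/mol in place of -61.9 kcal/mol.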